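A forecaster could see the structures and the bonds that change, but it could see no number of the calculation. The step as drawn is `C[CH:1]([CH3:9])[S@+:8](C)[CH-:3]c1ccccc1Cl>>C[CH:1]=[CH2:9].C[S:8][CH2:3]c1ccccc1Cl`. As drawn, from left to right, this step is an alpha',beta elimination of a free sulfonium ylide over five centres, the ylide carbon taking the beta hydrogen, giving an alkene and a sulfide.

In the reactant S8 carries a formal positive charge and C3 a formal negative charge. C3 bears one hydrogen and the ortho-chlorophenyl ring, and S8 is joined to C3, to a methyl group and to C1. C1 is the central carbon of an isopropyl group, and C9, one of the two methyl carbons of that group, bears H9. On the product side C1 and C9 form the alkene, and C3 bears the former H9 in the sulfide. The H9-C3 bond forms, while H9-C9 and C1-S8 break. C9-C1 rises to a double bond.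

The forecaster reasoned that C3 would act as an internal base and reach over to H9. It pictured H9 moving to C3 while C1-S8 stretched and the electrons of H9-C9 passed into the new double bond. The forecaster argued that the ring and the positive sulfur would make C3 soft and weakly basic, and that this would slow the taking of the proton. It reasoned that relief of the charge separation and the new alkene should push the other way. The forecaster judged that the aryl group would place the barrier toward the upper part of the range it had in mind. It expected H9-C9 and C1-S8 to be stretched at the transition state. Each change should be partly complete and mostly complete in neither. The transition state should then lie in a central position between reactant and products.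

The optimised saddle point has a single imaginary frequency of 518i cm-1. Within that motion, H9-C3 makes up 70% of the stretching of the three forming and breaking bonds in the imaginary mode, while C1-S8 makes up 4% of the stretching of the three forming and breaking bonds in the imaginary mode.

For the height of the climb, what follows is electronic energy at ωB97M-V/def2-TZVP on geometries from B3LYP-D3(BJ)/def2-SVP in the gas phase, with each barrier counted from the reactant at its lowest located minimum, wherever nothing else is named. Keeping the structures of the saddle point and of the minima on both sides as B3LYP-D3(BJ)/def2-SVP gave them, the barrier in electronic energy above the reactant at its lowest located minimum in the gas phase is 12.1 kcal/mol at B3LYP-D3(BJ)/def2-SVP, 13.0 kcal/mol at B3LYP-D3(BJ)/6-31G(d), 21.7 kcal/mol at M06-2X/def2-TZVP, 21.9 kcal/mol at ωB97X-D/def2-TZVP and 22.7 kcal/mol at ωB97M-V/def2-TZVP. The blind forecast of 27.0 kcal/mol for the barrier in electronic energy above the reactant at its lowest located minimum at ωB97M-V/def2-TZVP//B3LYP-D3(BJ)/def2-SVP in the gas phase lies 4.3 kcal/mol over the calculated value. Across the whole step the calculation has a reaction energy of -20.5 kcal/mol between the separate, relaxed molecules of the two sides, in electronic energy at ωB97M-V/def2-TZVP//B3LYP-D3(BJ)/def2-SVP in the gas phase.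

How far has the hydrogen moved from its carbon at the saddle point? The path opens with H9-C9 measuring 1.10 Å at the reactant end of the path and arrives at H9-C9 measuring 1.24 Å at the transition state. The forecast of 1.38 Å for H9-C9 is 0.14 Å longer than the calculated value. The bond to sulfur comes next, starting from C1-S8 measuring 1.91 Å at the reactant end of the path and reaching C1-S8 measuring 2.49 Å at the transition state. The forecast of 2.35 Å for C1-S8 is 0.14 Å shorter than the calculated value and counts as a hit. The incoming partner of the hydrogen stands at H9-C3 measuring 1.64 Å, on the way to H9-C3 measuring 1.10 Å at the product end of the path.

Lengths alone leave open how far each bond has come, and a second measure helps here: the bond orders are of Wiberg's kind, in the IAO basis and the charges are IAO charges, at B3LYP-D3(BJ)/def2-SVP. The saddle point carries an H9-C3 bond order of 0.27 at the transition state, an H9-C9 bond order of 0.65 and a C1-S8 bond order of 0.34. Between the two alkene carbons stands a C9-C1 bond order of 1.29. The sulfur passes from 0.72 e on S8 at the reactant end of the path to 0.37 e on S8 at the transition state. The ylide carbon passes from -0.59 e on C3 at the reactant end of the path to -0.42 e on C3 at the transition state.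

What do these bond orders amount to as progress along the path? Along the path the bonds change in one stage. H9-C3 has made 29% of its change in bond order at the transition state, and H9-C9 has made 32% of its change in bond order. C1-S8 has made 57% of its change in bond order. At the transition state, C1-S8 is further along than H9-C9. The three forming and breaking bonds have made 39% of their change in bond order on average at the transition state. The calculation assigns the step a synchronicity of 0.77 at the transition state. The blind forecast that the transition state would be central does not hold: the transition state is early.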